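The bonds to make and break can be read from the drawing `C[Si](C)(C)[C-:2]([CH:1]=[CH2:7])[N+:4](C)=[CH2:5]>>C[Si](C)(C)[C:2]1=[CH:1][CH2:7][CH2:5][N:4]1C`. C5-C7 forms between the two ends of the chain, N4-C5 drops to a single bond, C1-C7 drops to a single bond, and C2-C1 rises to a double bond; no bond breaks outright. The reactant is an open chain running C5, N4, C2, C1, C7, and it carries two formal charges: plus on N4, minus on C2. C5 and C7 are both methylene ends, each with two hydrogens. C1 bears one hydrogen. N4 carries a methyl group beside its double bond to C5. C2 carries a trimethylsilyl group and the vinyl group made up of C1 and C7. The product is a neutral molecule with a new five-membered ring that contains one nitrogen. In it C5 and C7 are methylene groups joined to each other, C1 still bears its one hydrogen, N4 is an uncharged ring atom bearing the methyl group, and C2 is an uncharged ring carbon bearing the trimethylsilyl group.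

We have computed 39 reactions of this reaction's class ourselves and counted them into a card (the numbers of one class's reactions, counted together); as drawn, each of them is a 1,5-electrocyclisation of a C-vinyl azomethine ylide; all of them start from an N-methyl azomethine ylide with a CH2 end and with a vinyl group and a second group on its other carbon. At ωB97M-V/def2-TZVP//B3LYP-D3(BJ)/def2-SVP in the gas phase, all energies are electronic; a barrier counts from the minimum at the reactant end of the path. From 6.1 kcal/mol to 8.2 kcal/mol run the middle eight tenths of the card's barriers; the median of all is 7.2 kcal/mol. On its own members, one left out at a time, the card's estimate errs by 0.7 kcal/mol on the mean and stays within two kcal/mol for 97% of them. The card's estimate for this reaction, made without it, comes to 7.2 kcal/mol. Computed, this reaction's barrier comes to 8.5 kcal/mol. Among the card's barriers this one lies over the upper end of the span that holds eight of ten. The estimate came out 1.3 kcal/mol too low, a miss larger than the card's mean error of 0.7 kcal/mol. At the saddle point, the card has C5-C7 between 2.44 Å and 2.48 Å in eight of ten reactions and estimates 2.45 Å; calculated: 2.44 Å.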